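Notes on this one. Bonds to make and break in `CN(C)[C:4](=[S:3])[O:9][CH2:1]/[CH:2]=[CH:7]/C1CC1>>CN(C)[C:4]([S:3][C@H:7](C1CC1)[CH:2]=[CH2:1])=[O:9]`: S3-C7 forms and O9-C1 breaks. Reading the drawing further, S3-C4 drops to a single bond, C4-O9 rises to a double bond, C1-C2 rises to a double bond and C2-C7 drops to a single bond. C4 carries the dimethylamino group on both sides, and C7 carries the cyclopropyl ring on both sides.

The step drawn here, read from left to right, is a [3,3] rearrangement of an O-allylic thiono compound to the S-allylic thiolo compound, drawn as one step.

The sulfur ends up on C7, and C1 ends up as the methylene end of the new alkene. The saddle point and the minima on both sides were optimised at B3LYP-D3(BJ)/def2-SVP in gas phase; every other level below is a single point on those geometries. At the saddle point the reacting atoms form a ring of six atoms, a chair.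

Open questions for later me: how high is the saddle point above the reactant? Where does the product lie relative to the reactant? How far do those two numbers differ from level to level?

Unless something else is named, an energy here is an electronic energy at B3LYP-D3(BJ)/def2-SVP in the gas phase and a barrier is counted from the reactant at its lowest located minimum. Start with the level of the geometries: the calculation gives a barrier of 25.9 kcal/mol above the reactant at its lowest located minimum, in electronic energy at B3LYP-D3(BJ)/def2-SVP in the gas phase. For the product side the step comes with a reaction energy that comes to -9.2 kcal/mol between the reactant and the product, each at its lowest located minimum, in electronic energy at B3LYP-D3(BJ)/def2-SVP in the gas phase.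

Now keep the basis set and swap the functional. That single point yields a barrier of 29.2 kcal/mol above the reactant at its lowest located minimum, in electronic energy at PBE0-D3(BJ)/def2-SVP//B3LYP-D3(BJ)/def2-SVP in the gas phase. Beside it stands a reaction energy that comes to -9.5 kcal/mol between the reactant and the product, each at its lowest located minimum, in electronic energy at PBE0-D3(BJ)/def2-SVP//B3LYP-D3(BJ)/def2-SVP in the gas phase. From B3LYP-D3(BJ)/def2-SVP to PBE0-D3(BJ)/def2-SVP//B3LYP-D3(BJ)/def2-SVP the barrier, counted from the reactant at its lowest located minimum, rises by 3.3 kcal/mol; both barriers are in electronic energy in the gas phase.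

Next, the functional stays and the basis set changes. What do the two numbers come to there? This single point brings a barrier of 27.9 kcal/mol above the reactant at its lowest located minimum, in electronic energy at PBE0-D3(BJ)/def2-TZVP//B3LYP-D3(BJ)/def2-SVP in the gas phase, and with it a reaction energy that comes to -11.0 kcal/mol between the reactant and the product, each at its lowest located minimum, in electronic energy at PBE0-D3(BJ)/def2-TZVP//B3LYP-D3(BJ)/def2-SVP in the gas phase. From B3LYP-D3(BJ)/def2-SVP to PBE0-D3(BJ)/def2-TZVP//B3LYP-D3(BJ)/def2-SVP the barrier, counted from the reactant at its lowest located minimum, rises by 2.0 kcal/mol; both barriers are in electronic energy in the gas phase.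

The next single point changes functional and basis set at once. Here the step has a barrier of 30.6 kcal/mol above the reactant at its lowest located minimum, in electronic energy at ωB97X-D/6-311+G(d,p)//B3LYP-D3(BJ)/def2-SVP in the gas phase, along with a reaction energy that comes to -10.5 kcal/mol between the reactant and the product, each at its lowest located minimum, in electronic energy at ωB97X-D/6-311+G(d,p)//B3LYP-D3(BJ)/def2-SVP in the gas phase. From B3LYP-D3(BJ)/def2-SVP to ωB97X-D/6-311+G(d,p)//B3LYP-D3(BJ)/def2-SVP the barrier, counted from the reactant at its lowest located minimum, rises by 4.7 kcal/mol; both barriers are in electronic energy in the gas phase.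

Another functional again, on another basis set. This time the step has a barrier of 31.4 kcal/mol above the reactant at its lowest located minimum, in electronic energy at ωB97M-V/def2-TZVP//B3LYP-D3(BJ)/def2-SVP in the gas phase, along with a reaction energy that comes to -10.7 kcal/mol between the reactant and the product, each at its lowest located minimum, in electronic energy at ωB97M-V/def2-TZVP//B3LYP-D3(BJ)/def2-SVP in the gas phase. From B3LYP-D3(BJ)/def2-SVP to ωB97M-V/def2-TZVP//B3LYP-D3(BJ)/def2-SVP the barrier, counted from the reactant at its lowest located minimum, rises by 5.5 kcal/mol; both barriers are in electronic energy in the gas phase.

One more single point remains, with a functional and a basis set of its own. What does it give for the same saddle point? There the step carries a barrier of 33.9 kcal/mol above the reactant at its lowest located minimum, in electronic energy at M06-2X/6-31G(d)//B3LYP-D3(BJ)/def2-SVP in the gas phase, together with a reaction energy that comes to -6.6 kcal/mol between the reactant and the product, each at its lowest located minimum, in electronic energy at M06-2X/6-31G(d)//B3LYP-D3(BJ)/def2-SVP in the gas phase. From B3LYP-D3(BJ)/def2-SVP to M06-2X/6-31G(d)//B3LYP-D3(BJ)/def2-SVP the barrier, counted from the reactant at its lowest located minimum, rises by 8.0 kcal/mol; both barriers are in electronic energy in the gas phase.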